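What sits at the reacting atoms of `C=CC[N+:1](=[CH2:6])[O-:8].NC(=O)[CH:5]=[CH2:2]>>C=CC[N:1]1[CH2:6][CH2:2][C@H:5](C(N)=O)[O:8]1`? On N1 you find an allyl group, on C5 a carbamoyl group, and C6 and C2 are methylene ends. The step drawn here, read from left to right, is a 1,3-dipolar cycloaddition of a nitrone to an alkene. Who is who on the left? The molecule `C=CC[N+:1](=[CH2:6])[O-:8]` is the nitrone: N1 carries the positive charge and has a double bond to C6 and a single bond to O8, which carries the negative charge. Its partner `[CH2:2]=[CH:5]C(N)=O` is the alkene, with the double bond C2-C5; C5 holds one hydrogen besides the carbamoyl group, and C2 holds two hydrogens. And on the right? You see one neutral molecule, `C=CC[N:1]1[CH2:6][CH2:2][C@H:5](C(N)=O)[O:8]1`, with a five-membered ring made of N1, C6, C2, C5 and O8. What is new there? C6-C2 forms, joining the methylene end of the nitrone to that of the alkene, and O8-C5 forms, joining the oxygen to the carbon with the carbamoyl group. What is gone? C6-N1 drops to a single bond, C2-C5 drops to a single bond, and the formal charges on N1 and O8 have disappeared. C5 is a stereocentre in the product, drawn as one configuration. Each reaction energy is taken between the separate, relaxed molecules of the two sides; the two levels differ in how the energy is computed, not in the structures: the geometries are those of B3LYP-D3(BJ)/def2-SVP; the comparison is of electronic energies in the gas phase. The reaction energy of this step is -28.3 kcal/mol at B3LYP/def2-SVP, -36.0 kcal/mol at B3LYP-D3(BJ)/def2-SVP, a shift of -7.7 kcal/mol. Within the class, over 482 counted steps, the median shift is -7.4 kcal/mol, with eight of ten between -9.0 kcal/mol and -6.1 kcal/mol; among those counted, this step lies inside that span. For a further step of this class, its reaction energy at B3LYP/def2-SVP less 7.4 kcal/mol stands for the one at B3LYP-D3(BJ)/def2-SVP, usually to within 1.6 kcal/mol, that span's farthest reach from its median; such a margin covers the move from one level to the other and says nothing of the error left at the second. For this step the rule yields -28.3 kcal/mol less 7.4 kcal/mol, that is -35.7 kcal/mol; at B3LYP-D3(BJ)/def2-SVP the calculation gives -36.0 kcal/mol; the difference, 0.3 kcal/mol, is inside the margin.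

How often such an estimate holds was counted on some computed cases of the class; for further cases it may hold less often.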